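`C=CC[N:9]=[N+:2]=[N-:4].FC[C:5]#[CH:8]>>C=CC[n:9]1[n:2][n:4][cH:8][c:5]1CF`

`C=CC[N:9]=[N+:2]=[N-:4].FC(F)(F)OC[C:5]#[CH:8]>>C=CC[n:9]1[n:2][n:4][cH:8][c:5]1COC(F)(F)F`

Each of the two reactions drawn here, read from left to right, is a 1,3-dipolar cycloaddition of an azide to an alkyne.

What stays the same in the fluoro member and the trifluoromethoxy member is the azide and the reacting part of the alkyne. The azide is allyl azide: a chain of three nitrogens, N9, N2 and N4, with N9 bonded to the allyl group. The carbon-carbon double bond of that group stands unchanged in the product. The alkyne in each member is terminal: C8 carries a hydrogen, and C5 carries a methylene carbon. In both members N9-C5 forms and N4-C8 forms, and no bond is drawn as breaking. The members differ in one group, the one on that methylene carbon: a fluorine atom in the fluoro member, and a trifluoromethoxy group, bonded through its oxygen, in the trifluoromethoxy member. The methylene carbon is bonded to C5, an atom that gains a bond, so the changed group stands next to a reacting atom and not on one. The products are triazoles, rings of five atoms: three nitrogens and two carbons. In each, the allyl group stays on N9, C5 stands next to N9 and bears the methylene carbon with its group, and C8 keeps its hydrogen.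

The geometries come from B3LYP-D3(BJ)/def2-SVP for both kinds of energy, the harmonic frequencies from the same level; gaps of 1.0 kcal/mol or less are left uncalled; the barriers are given at B3LYP-D3(BJ)/def2-SVP, in the gas phase, all of them; the two barriers have the same kind of zero: the separated molecules; the free energies are for 298.15 K, each molecule taken as an ideal gas at 1 atm; at the saddle point the two molecules move as one: of two molecules' translation and rotation only one molecule's is left, and the free energy counts that loss where the electronic energy does not. The barriers in electronic energy are 11.1 kcal/mol for the fluoro member and 9.2 kcal/mol for the trifluoromethoxy member, a gap of 1.9 kcal/mol with the trifluoromethoxy member as the lower. In free energy one finds a barrier of 24.6 kcal/mol for the fluoro member and of 23.7 kcal/mol for the trifluoromethoxy member: 0.9 kcal/mol apart, and so too close to call. Going from electronic energy to free energy, the barrier of the fluoro member moves by +13.5 kcal/mol, that of the trifluoromethoxy member by +14.5 kcal/mol; the gap, the trifluoromethoxy member's barrier less the fluoro member's, goes from -1.9 kcal/mol to -0.9 kcal/mol: a move of 1.0 kcal/mol. Taking the counted pairs of the class together, 420 pairs of 327 reactions, the same change of the kind of energy moves a barrier by 12.5 kcal/mol in the median and a pair's gap by 0.5 kcal/mol, sizes without sign; eight of ten gaps move by 1.0 kcal/mol or less; where the gap is called in electronic energy, in 226 pairs, the order holds in free energy in 165, turns in 3 and is too close to call in 58; the count takes in this pair too. For a further pair of this class, take the gap in electronic energy as the estimate of the gap in free energy, usually to within 1.0 kcal/mol; a barrier by itself moves by 12.5 kcal/mol in the median, at least twice as far as a gap (0.5 kcal/mol); none of these numbers says how accurate the harmonic treatment is. For this pair the gap's move is 1.0 kcal/mol: within the 1.0 kcal/mol that covers eight cases of ten; the trifluoromethoxy member has the lower barrier in electronic energy; in free energy the two are too close to call.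

How often such an estimate holds was counted on some computed cases of the class; for further cases it may hold less often.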